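`C/[N+:8]([CH2-:2])=[CH:6]/C#N.C[CH:4]=[CH2:3]>>C[N:8]1[CH2:2][C@@H:4](C)[CH2:3][C@@H:6]1C#N`

`C/[N+:8]([CH2-:2])=[CH:6]/C#N.C1CC1[CH:4]=[CH2:3]>>C[N:8]1[CH2:2][C@H:4](C2CC2)[CH2:3][C@H:6]1C#N`

Taken from left to right as drawn, the one reaction is a 1,3-dipolar cycloaddition of an azomethine ylide to an alkene and so is the other.

Same in both, on the left: the ylide, one molecule with a methyl group and a formal positive charge on N8, a formal negative charge on the methylene carbon C2, and a cyano group on C6. Next to it stands the alkene, with its methylene end C3 double-bonded to C4. Now the one change, and note to self, it's on the alkene: in the methyl member C4 carries a methyl group, and in the cyclopropyl member it carries a cyclopropyl group, attached through one carbon of its three-membered ring. The right-hand side of each reaction is a single neutral molecule containing a five-membered ring with one nitrogen. Reading round that ring: N8, C2, C4, C3, C6, then back to N8. The right-hand side has two bonds the left-hand side lacks: C6-C3 and C2-C4. C3-C4 drops to a single bond. The carbon-nitrogen double bond of the ylide is gone as well, a single bond on the right, and so are the formal charges. The changed group stands on C4 on both sides: an alkene carbon on the left, a ring carbon bonded to C2 and C3 on the right. So in each member it sits directly on an atom whose bonds change.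

The structures of reactants and products were optimised once, in the gas phase, and both media use them; the four reaction energies are electronic energies, computed at B3LYP-D3(BJ)/def2-SVP; both reaction energies are defined alike: the difference between the separate, relaxed molecules of the two sides, with the left-hand side subtracted; lower means more negative or less positive, and a lower member is named only where the two differ by more than 1.0 kcal/mol.

In the gas phase the reaction energy of the methyl member is -56.6 kcal/mol and that of the cyclopropyl member -55.7 kcal/mol: a difference of 0.9 kcal/mol, too close to call.

In a conductor-like polarizable continuum model of toluene, -54.1 kcal/mol is computed as the reaction energy of the methyl member, -53.0 kcal/mol as that of the cyclopropyl member; the methyl member's reaction energy is the lower of the two, by 1.1 kcal/mol.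

The difference, the cyclopropyl member's reaction energy less the methyl member's, is what a formal exchange would cost or give: the cyclopropyl member's reaction forwards together with the methyl member's backwards.

Putting the conductor-like model of toluene in place of the gas phase shifts the methyl member's reaction energy by +2.5 kcal/mol and the cyclopropyl member's by +2.7 kcal/mol; the difference reads +0.9 kcal/mol in the gas phase and +1.1 kcal/mol in the conductor-like model of toluene and so changes by 0.2 kcal/mol.

For this class the count runs over 381 pairs, which draw on 354 reactions: by size, reaction energies shift by 2.3 kcal/mol in the median and differences change by 0.3 kcal/mol; eight in ten differences change by no more than 0.5 kcal/mol; of 298 pairs with a lower member in the gas phase, that member is still the lower in the conductor-like model of toluene in 288, the other one in none, and the call is too close in 10; this pair was itself counted.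

If the pair is a new one of this class, the difference in the gas phase is kept as the estimate in the conductor-like model of toluene, with 0.5 kcal/mol either way covering eight cases out of ten; of the 298 ranked pairs the ranking survives in 288; for a single reaction energy the median shift is 2.3 kcal/mol, two times the difference's 0.3 kcal/mol or more; the 0.5 kcal/mol reflects how the differences scatter, not how accurate the continuum model is.

This pair's own difference changes by 0.2 kcal/mol between the two settings, within the rule's 0.5 kcal/mol; in the gas phase no lower member can be named, while in the conductor-like model of toluene the methyl member lies lower.

How often such an estimate holds was counted on some computed cases of the class; for further cases it may hold less often.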